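`C[C:3](C)=[C:8]=O.C[C:2]#[C:7]Br`

Which bonds among C3, C8, C2 and C7 have to be made and broken in `C[C:3](C)=[C:8]=O.C[C:2]#[C:7]Br>>C[C:3]1(C)[C:8](=O)[C:2](C)=[C:7]1Br`? As drawn, from left to right, this step is a [2+2] cycloaddition of a ketene with an alkyne to a cyclobutenone.

What are the two molecules on the left? In the ketene `C[C:3](C)=[C:8]=O`, C3 carries two methyl groups and is double-bonded to C8, which in turn is double-bonded to oxygen. In the alkyne `C[C:2]#[C:7]Br`, a triple bond joins C2 and C7, with a methyl group on C2 and a bromine atom on C7.

Which bonds are new, and which are gone? C3-C7 forms and C8-C2 forms, each joining a ketene carbon to an alkyne carbon. No bond breaks outright as drawn. C3-C8 drops to a single bond, and C2-C7 drops to a double bond.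

What stands on the right? The product `C[C:2]1=[C:7](Br)[C:3](C)(C)[C:8]1=O` is one molecule, and its ring has four members, all carbon. C3 now has four carbon neighbours: two methyl groups, C7 and C8. C8 bears the oxygen between C3 and C2.

The geometries come from B3LYP-D3(BJ)/def2-SVP and stay the same at both levels; by reaction energy is meant the difference between the separate, relaxed molecules of the two sides; electronic energies in the gas phase are used throughout.

The reaction energy of this step is -54.1 kcal/mol at B3LYP-D3(BJ)/def2-SVP, -52.7 kcal/mol at ωB97M-V/def2-TZVP, a shift of +1.4 kcal/mol.

For this class (76 counted steps), the same change of level shifts the reaction energy by +2.2 kcal/mol in the median, by +0.3 kcal/mol to +3.5 kcal/mol in eight of ten; this step is among those counted and lies inside that span.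

As to a further step of the class, the estimate of the reaction energy at ωB97M-V/def2-TZVP is the value at B3LYP-D3(BJ)/def2-SVP plus 2.2 kcal/mol, with a margin of 1.9 kcal/mol, that span's farthest reach from its median; it is the shift's spread that the margin measures: how near either level comes to the true value is another matter.

This step by the rule: -54.1 kcal/mol plus 2.2 kcal/mol comes to -51.9 kcal/mol; the calculation at ωB97M-V/def2-TZVP has -52.7 kcal/mol, 0.8 kcal/mol away, inside the margin.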